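I start with the forecaster. It could see the structures, the bonds that change, the level and the medium. It could see no number from the calculation.

Here is the step as drawn: `CC(=O)[C:6]1=[C:2](Cl)[C@H:3]2CC[C@@H:9]1[C:1]2=[O:4]>>CC(=O)[C:6]1=[CH:9]CC[CH:3]=[C:2]1Cl.[C-:1]#[O+:4]`. The step drawn here, read from left to right, is a cheletropic loss of carbon monoxide from a cyclic ketone to a diene.

I read the left side first. C1 carries O4 and bridges C3 and C9. The carbocycle under that bridge is a six-membered ring. It runs through C6, C2, C3, a pair of methylene carbons and C9. C6 and C2 share the ring's double bond. C6 bears the acetyl group. C2 bears the chlorine.

Now the right side. C1 has left with O4 as carbon monoxide. C3-C1 breaks. C9-C1 breaks. C3-C2 rises to a double bond. C6-C9 rises to a double bond. C2-C6 drops to a single bond, and C1-O4 rises to a triple bond. The ring ends up as a diene, with the chlorine and the acetyl group on neighbouring carbons.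

Next comes the forecaster's reasoning. The forecaster reasoned that a very stable small molecule would leave. It expected the bicyclic frame to open into a conjugated diene extended by the acetyl group. The forecaster judged the step to be strongly downhill and orbitally allowed. The forecaster concluded that such a step should have an early transition state. It expected a low barrier for a ring fragmentation. Both breaking bonds should be stretched only moderately. The forecaster argued that the C9 side should carry more of the developing conjugation. It guessed that C9-C1 would be slightly the longer bond for that reason.

I leave those ideas there and turn to the computed path. The level is ωB97M-V/def2-TZVP//B3LYP-D3(BJ)/def2-SVP in the gas phase and the energies are given in electronic energy, unless something else is named; a barrier is counted from the reactant at its lowest located minimum.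

How high is the climb? The calculation gives a 38.6 kcal/mol barrier in electronic energy above the reactant at its lowest located minimum at ωB97M-V/def2-TZVP//B3LYP-D3(BJ)/def2-SVP in the gas phase. The blind forecast of 16.0 kcal/mol for the barrier in electronic energy above the reactant at its lowest located minimum at ωB97M-V/def2-TZVP//B3LYP-D3(BJ)/def2-SVP in the gas phase lies 22.6 kcal/mol under the calculated value. Next comes a reaction energy in electronic energy between the separate, relaxed molecules of the two sides at ωB97M-V/def2-TZVP//B3LYP-D3(BJ)/def2-SVP in the gas phase that comes to 10.4 kcal/mol. The guess that the step would be strongly downhill does not hold in electronic energy at this level.

Now the breaking bonds, one at a time. The path has C3-C1 measuring 1.56 Å at the reactant end of the path, then C3-C1 measuring 2.25 Å at the transition state. The forecast of 2.12 Å for C3-C1 is 0.13 Å shorter than the calculated value and counts as a hit. On the other side of the bridge I find C9-C1 measuring 1.54 Å at the reactant end of the path, then C9-C1 measuring 2.02 Å at the transition state. For this second bond, the forecast of 2.18 Å for C9-C1 is 0.16 Å longer than the calculated value. C9-C1 at the transition state, 2.02 Å, is shorter than C3-C1, 2.25 Å. The guess that C9-C1 would be slightly the longer bond does not hold.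

Lengths are one measure. I also want the electrons. Charges are IAO charges and bond orders are Wiberg bond orders in the IAO basis, at B3LYP-D3(BJ)/def2-SVP. The two breaking bonds show a bond order of 0.30 for C3-C1 at the transition state and a bond order of 0.43 for C9-C1. The ring bonds show a bond order of 1.44 for C3-C2, a bond order of 1.31 for C6-C9 and a bond order of 1.30 for C2-C6. The departing carbonyl shows a bond order of 2.28 for C1-O4.

What about the atoms themselves? At C1 I find 0.40 e on C1 at the reactant end of the path, then 0.21 e on C1 at the transition state. At C9 I find -0.15 e on C9 at the reactant end of the path, then -0.07 e on C9 at the transition state. At C3 I find -0.17 e on C3 at the reactant end of the path, then -0.14 e on C3 at the transition state.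

Now the shape of the event. The path runs in one stage. The calculation assigns a synchronicity of 0.88 at the transition state.

How far has the change come at the saddle point? C3-C1 has covered 67% of the way to its product bond order at the transition state, and C9-C1 has covered 53% of the way to its product bond order. The two breaking bonds have made 60% of their change in bond order on average. The blind forecast that the transition state would be early does not hold: this is a central transition state.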